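A: What the forecaster could see was the pair of drawn structures, the list of bonds that change, and the level and medium asked for. No length, no energy, no bond order from any calculation was in view.

B: Then let us read the same drawing. The reactant is `[H]/N=[C:4]1\[N:9](C)[C@:1]1(N)[N:8](C)C`. What is in the ring?

A: Three atoms: C1, C4 and N9. C4 carries an exocyclic imino group, N9 a methyl group, and C1 bears both a primary amino group and the dimethylamino group whose nitrogen is N8.

B: And the product, `[H]/N=[C:4](\[C:1](N)=[N:9]\C)[N:8](C)C`?

A: An open chain. C4-N9 breaks, N8-C1 breaks, and N8-C4 forms. C1-N9 rises to a double bond. The reacting atoms C1, C4, N8 and N9 make up a ring of four atoms at the transition state.

B: How did the forecaster reason toward a barrier?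

A: The forecaster pictured a ring opening coupled to a shift of the dimethylamino group from C1 to C4. It reasoned that opening the small ring and making two conjugated amidine units would drive the step. The forecaster argued that C4 would turn electron poor when C4-N9 stretched, and that the lone pair on N8 should be suited to move toward it. The primary amino group on C1 was expected to support the new double bond to N9. The forecaster thought these features would moderate the barrier, but it reasoned that breaking one carbon-nitrogen bond while another nitrogen migrates would remain demanding.

B: And the geometry?

A: The forecaster expected N8 to bridge the two carbons about evenly, and it thought N8 would sit somewhat closer to C1 because C4-N9 should lengthen first. With making and breaking judged about equally complete, the forecaster expected a central transition state.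

B: Now the calculation. Where does N8 stand at the saddle point?

A: The optimised geometry shows lengths of 1.62 Å for N8-C1 and 2.18 Å for C4-N9 and 2.12 Å for N8-C4 at the transition state. Comparing the two breaking bonds, N8-C1 at the transition state, 1.62 Å, is shorter than C4-N9, 2.18 Å.

B: Lengths alone do not tell how much bonding is left. What is counted?

A: For that, charges are IAO charges and bond orders are Wiberg bond orders in the IAO basis, at B3LYP-D3(BJ)/def2-SVP on the data set's geometries. The analysis gives an N8-C1 bond order of 0.69 at the transition state, a C4-N9 bond order of 0.16 and an N8-C4 bond order of 0.28. For the fourth bond it gives a C1-N9 bond order of 1.27.

B: As shares of each bond's change?

A: On the ring bond: C4-N9 has made 87% of its change in bond order. On the two bonds to the migrating nitrogen: N8-C1 has made 31% of its change in bond order, and N8-C4 has made 23% of its change in bond order. On the average: the three forming and breaking bonds have made 47% of their change in bond order on average. Breaking, chiefly of the ring bond, is further along than making, whereas the forecaster had judged them about equally complete.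

B: Charges on the four atoms?

A: The calculation puts 0.31 e on C1, -0.54 e on N9 and 0.32 e on C4. The migrating nitrogen carries -0.26 e on N8.

B: Before any energy, the convention.

A: For the energies, the level is B3LYP-D3/TZVP in the gas phase and the energies are given in electronic energy, unless something else is named; a barrier is counted from the reactant as the data set optimised it on its own. The RGD1 data set reports no path followed from this saddle point at a DFT level; it assigned the saddle point to this reaction with a trained classifier; the energies, at B3LYP-D3/TZVP, are the set's own, and the bond orders and charges are ours, at B3LYP-D3(BJ)/def2-SVP on the set's geometries. The data set lists this step in the opposite direction: the side told here as the reactant is the one that it lists as the product, and the barrier told here is counted from the data set's own energies of the saddle point and of that side.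

B: How high is the saddle point?

A: The calculation gives a barrier of 56.4 kcal/mol in electronic energy at B3LYP-D3/TZVP in the gas phase (above the reactant as the data set optimised it on its own).

B: And the two sides against each other?

A: The calculation gives a reaction energy of -39.1 kcal/mol in electronic energy at B3LYP-D3/TZVP in the gas phase (between the molecules of the two sides, each as the data set optimised it on its own). For the way back it gives a reverse barrier in electronic energy at B3LYP-D3/TZVP in the gas phase (above the product as the data set optimised it on its own) that comes to 95.6 kcal/mol.

B: Then item by item. The barrier?

A: On the barrier: the blind forecast of 34.0 kcal/mol for the barrier in electronic energy at B3LYP-D3/TZVP in the gas phase (above the reactant as the data set optimised it on its own) came out 22.4 kcal/mol too low.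

B: The bond that N8 gives up?

A: On N8-C1: the blind forecast of 1.95 Å for N8-C1 at the transition state came out 0.33 Å too long.

B: The bond it makes?

A: On N8-C4: the forecast of 2.05 Å for N8-C4 came out 0.07 Å too short, which counts as a hit.

B: And the position of the transition state?

A: On that: the blind forecast that the transition state would be central holds: the transition state is central.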